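`C[S@:9]([CH2:1][C:3](c1cc(F)cc(F)c1)=[CH2:7])=[O:8]`

A methyl group and an oxygen atom sit on the sulfur S9, and a phenyl ring with two fluorine atoms, both meta to its point of attachment, sits on the alkene carbon C3, in the step drawn as `C[S@:9]([CH2:1][C:3](c1cc(F)cc(F)c1)=[CH2:7])=[O:8]>>C[S:9][O:8][CH2:7][C:3](c1cc(F)cc(F)c1)=[CH2:1]`. The step drawn here, read from left to right, is a [2,3]-sigmatropic rearrangement of an allylic sulfoxide or selenoxide (the Mislow-Evans type). The reactant, `[CH2:7]=[C:3]([CH2:1][S@@:9](C)=[O:8])c1cc(F)cc(F)c1`, is an allylic sulfoxide: S9 is drawn with a double bond to O8 and a single bond to the methylene carbon C1, C1 is joined to C3, and C3 carries a double bond to the terminal methylene carbon C7. S9 is drawn as a stereocentre in this molecule. The product, `[CH2:1]=[C:3]([CH2:7][O:8][S:9]C)c1cc(F)cc(F)c1`, is a sulfenate ester in which S9, O8, C7 and C3 form a chain, with C1 as the terminal methylene carbon on C3; its sulfur is drawn with no stereocentre. The new bond is C7-O8, and C1-S9 is lost. C3-C1 rises to a double bond, while C7-C3 and S9-O8 each drop to a single bond. At the transition state the reacting atoms form a ring of five atoms. The geometries come from B3LYP-D3(BJ)/def2-SVP and stay the same at both levels; a reaction energy is the difference between the reactant and the product, each at its lowest located minimum; the energies are electronic, in the gas phase. At B3LYP-D3(BJ)/def2-SVP this step's reaction energy is -10.8 kcal/mol; at B3LYP-D3(BJ)/def2-TZVP it is 2.3 kcal/mol, a shift of +13.1 kcal/mol; the two levels give the reaction energy opposite signs. In this class, with 191 steps counted, the median shift is +11.6 kcal/mol, with eight of ten between +6.4 kcal/mol and +13.1 kcal/mol; not among those counted, this step lies at the upper end of that span. As to a further step of the class, add 11.6 kcal/mol to the value at B3LYP-D3(BJ)/def2-SVP, and the result estimates that step's reaction energy at B3LYP-D3(BJ)/def2-TZVP, allowing 5.2 kcal/mol, as far as that span reaches from the median; what the margin covers is the shift's spread among the counted steps, not the error of either level. Worked on this step, -10.8 kcal/mol plus 11.6 kcal/mol makes 0.8 kcal/mol; at B3LYP-D3(BJ)/def2-TZVP the calculation gives 2.3 kcal/mol, 1.5 kcal/mol away, inside the margin; if the 11.6 kcal/mol is left out, the gap comes to 13.1 kcal/mol.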